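Look first at what sits around the reacting atoms. As drawn, the step is `COc1cccc[c:8]1[O:7]/[CH:2]=[N:3]/C>>COc1cccc[c:8]1[N:3](C)[CH:2]=[O:7]`. C8 is a carbon of a benzene ring, and the ring carbon next to it carries a methoxy group. O7 links C8 to C2. C2 carries one hydrogen and is double-bonded to N3, and N3 carries a methyl group. In the product, N3 holds C8, its methyl group and C2, while C2 carries O7 as a carbonyl oxygen. C8-O7 breaks and C8-N3 forms, while O7-C2 rises to a double bond and C2-N3 drops to a single bond. As drawn, from left to right, this step is a Chapman rearrangement.

The forecaster pictured C8 sharing partial bonds to O7 and N3 across a tight ring. It reasoned that C8 would have to bend strongly and that this constrained geometry should make the barrier high. The methoxy group next door was expected to make C8 less welcoming to the nitrogen and to push the barrier slightly up. The forecaster judged the net effect of the methyl group on N3 to be small. The forecaster argued that the product should be clearly more stable, with a strong carbonyl and the nitrogen lone pair delocalized into it.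

Now for the calculated climb. Unless something else is named, an energy here is an electronic energy at ωB97M-V/def2-TZVP on geometries from B3LYP-D3(BJ)/def2-SVP in the gas phase and a barrier is counted from the reactant at its lowest located minimum. The saddle point between the two structures carries a 46.8 kcal/mol barrier at ωB97M-V/def2-TZVP//B3LYP-D3(BJ)/def2-SVP in the gas phase, in electronic energy, above the reactant at its lowest located minimum. The blind forecast of 38.0 kcal/mol for the barrier in electronic energy above the reactant at its lowest located minimum at ωB97M-V/def2-TZVP//B3LYP-D3(BJ)/def2-SVP in the gas phase turned out 8.8 kcal/mol too low.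

A working chemist may quote this climb in another kind of energy. With zero-point energy, the calculation has a 44.9 kcal/mol barrier at ωB97M-V/def2-TZVP//B3LYP-D3(BJ)/def2-SVP in the gas phase, in electronic energy with zero-point energy, above the reactant at its lowest located minimum. Enthalpy gives a 45.0 kcal/mol barrier at ωB97M-V/def2-TZVP//B3LYP-D3(BJ)/def2-SVP in the gas phase, in enthalpy, above the reactant at its lowest located minimum. Free energy comes to a 45.0 kcal/mol barrier at ωB97M-V/def2-TZVP//B3LYP-D3(BJ)/def2-SVP in the gas phase, in free energy (harmonic, 1 atm), above the reactant at its lowest located minimum. The treatment of low modes after Grimme gives each vibration an entropy between that of a harmonic oscillator and that of a free rotor, closer to the rotor the softer the vibration, while zero-point energy and enthalpy stay harmonic. That treatment yields a 44.9 kcal/mol barrier at ωB97M-V/def2-TZVP//B3LYP-D3(BJ)/def2-SVP in the gas phase, in free energy (low modes after Grimme, 1 atm), above the reactant at its lowest located minimum. A change of standard state gives a 45.0 kcal/mol barrier at ωB97M-V/def2-TZVP//B3LYP-D3(BJ)/def2-SVP in the gas phase, in free energy (harmonic, 1 M), above the reactant at its lowest located minimum and a 44.9 kcal/mol barrier at ωB97M-V/def2-TZVP//B3LYP-D3(BJ)/def2-SVP in the gas phase, in free energy (low modes after Grimme, 1 M), above the reactant at its lowest located minimum.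

Next comes the method. Keeping the structures of the saddle point and of the minima on both sides as B3LYP-D3(BJ)/def2-SVP gave them, the barrier in electronic energy above the reactant at its lowest located minimum in the gas phase is 45.3 kcal/mol at B3LYP-D3(BJ)/def2-SVP, 45.9 kcal/mol at B3LYP/6-31G(d), 47.2 kcal/mol at ωB97X-D/def2-TZVP and 46.8 kcal/mol at ωB97M-V/def2-TZVP. In electronic energy in the gas phase, the change from B3LYP-D3(BJ)/def2-SVP to B3LYP/6-31G(d)//B3LYP-D3(BJ)/def2-SVP moves the barrier, counted from the reactant at its lowest located minimum, by 0.6 kcal/mol: the two values count as about the same. In electronic energy in the gas phase, the change from B3LYP-D3(BJ)/def2-SVP to ωB97X-D/def2-TZVP//B3LYP-D3(BJ)/def2-SVP raises the barrier, counted from the reactant at its lowest located minimum, by 1.9 kcal/mol.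

That leaves where the step leads. The path closes with a -18.3 kcal/mol reaction energy at ωB97M-V/def2-TZVP//B3LYP-D3(BJ)/def2-SVP in the gas phase, in electronic energy, between the minima at the two ends of the path. It also carries a -20.4 kcal/mol reaction energy at B3LYP-D3(BJ)/def2-SVP in the gas phase, in electronic energy, between the minima at the two ends of the path. The step has a -20.2 kcal/mol reaction energy at ωB97M-V/def2-TZVP//B3LYP-D3(BJ)/def2-SVP in the gas phase, in electronic energy, between the reactant and the product, each at its lowest located minimum. The blind forecast of -20.0 kcal/mol for the reaction energy in electronic energy between the reactant and the product, each at its lowest located minimum at ωB97M-V/def2-TZVP//B3LYP-D3(BJ)/def2-SVP in the gas phase turned out 0.2 kcal/mol too high, which counts as a hit.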